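Student: How high is the barrier when the phthalimide oxyl pulls a hydrogen off this ring, and what do the bonds around that hydrogen look like at the top?

Tutor: Let us begin with the drawn structures: `c1(ccccc1NC([C@@H]1C(C(=O)[N:3](C)[CH2:1]1)=O)=O)OC.C1([N:8](C(c2c1cccc2)=O)[O:9])=O>>c1c(OC)c(ccc1)NC([C@H]1[CH:1][N:3](C(=O)C1=O)C)=O.c1cccc2C([N:8]([OH:9])C(c21)=O)=O`. On the left stands the substrate, whose five-membered ring holds N3 with its methyl group, two neighbouring carbonyl carbons, a methine carbon bearing the amide group, and C1, which carries H1. The other reactant, the phthalimide oxyl, has its unpaired electron on O9, and O9 is bonded to N8. On the right, the former H1 sits on O9 and a carbon radical is drawn at C1, next to N3. So H1-O9 forms and C1-H1 breaks in the same step.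

The drawing shows a hydrogen atom transfer to the phthalimide N-oxyl radical.

Before any number, take the view of someone who has only these drawings. The forecaster was given the structures, the changing bonds, the method and the questions, but no number. The forecaster pictured O9 taking H1 from C1 in a nearly linear arrangement. It reasoned that the lone pair on N3 would be tied up by the adjacent carbonyl. It expected the neighbouring ketone to make that pair even less available, so the forecaster judged that donation into the radical centre would be weak. The forecaster thought polar help at the transition state should be modest. It expected the forming oxygen-hydrogen bond to be somewhat weaker than the breaking carbon-hydrogen bond, and it concluded that the step would be mildly endergonic. The forecaster reasoned that loss of zero-point energy in the stretching mode would lower the electronic barrier, and that tightening at the transition state would add some free energy back. The forecaster inferred that a slightly uphill step would put H1 somewhat past the midpoint at the saddle point. It expected H1 to sit closer to O9 than to C1.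

Now to the calculation. Behind the energies and structures stands OrbMol v2, which is a neural network potential. The potential stands in for ωB97M-V with def2-TZVPD. A small network taught on like steps at the potential's target DFT level adjusted the electronic energies and left the geometries unchanged. Throughout, numbers mean gas-phase free energy (low modes treated after Grimme, 1 atm and 298 K), counted from the complex of the two partners.

For the overall step the calculation finds a 12.7 kcal/mol reaction energy from start to end of the path, the products staying together as one complex. And how high is the climb? The step has an activation barrier of 22.0 kcal/mol. The blind guess of 14.0 kcal/mol for the barrier was 8.0 kcal/mol too low. One arrangement and conformer of the partners was followed, and a lower one is not ruled out.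

What of the bonds beside the reacting atoms? The ring shows a C1-N3 separation of 1.46 Å in the path's first minimum, C1-N3 measuring 1.40 Å at the saddle point and C1-N3 measuring 1.37 Å at the product end of the path. The phthalimide side shows an N8-O9 length of 1.25 Å at the reactant end, N8-O9 measuring 1.33 Å at the transition state and N8-O9 measuring 1.37 Å at the product end of the path.

Now to your question about the hydrogen itself, beginning with the bond that breaks. The substrate has C1-H1 of length 1.09 Å in the path's first minimum. The transition state has C1-H1 of length 1.31 Å in the transition state, and the forecast of 1.31 Å for C1-H1 was right to the printed digit.

On the oxygen side, the product `c12C([N:8](C(=O)c1cccc2)[OH:9])=O` has H1-O9 of length 0.98 Å at the end of the path. The transition state shows H1-O9 at 1.23 Å. The guess of 1.21 Å for H1-O9 turned out 0.02 Å too short. Thermal terms stem from the potential without the correction.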